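Start with the groups that sit on the reacting atoms in `CCOC(=O)[C:1]#[N+:9][S-:4].C[C:5](C)=[CH:6]CC#N>>CCOC(=O)[C:1]1=[N:9][S:4][C:5](C)(C)[C@H:6]1CC#N`. On the left you have a chain of three atoms, C1, N9 and S4, a nitrile sulfide. C1 is triple-bonded to N9, N9 carries a formal plus charge and S4 a formal minus charge. What else does C1 bear? The ester group, an ethyl ester joined to C1 through its carbonyl carbon. Now the second partner, an alkene. C5 bears two methyl groups. C6 bears one hydrogen and a methylene, and that methylene carries the cyano group, so the cyano group stands one carbon away from C6.

What has to change to get from the left side to the right? Read the product atom by atom. C1 is now joined to C6, so C1-C6 forms. S4 is now joined to C5, so S4-C5 forms. Which end has gone to which carbon, then? The sulfur end sits on the carbon with the two methyl groups, and the carbon with the ester group sits on the carbon with the hydrogen.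

How big is the ring? Count round the product: C1, N9, S4, C5, C6 and back to C1, which makes five atoms. The formal charges are gone as drawn. N9 is a neutral ring nitrogen, S4 has two single bonds, one to N9 and one to C5, and the ester group stays on C1, outside the ring. C5 now has four carbon or sulfur neighbours, and C6 is drawn as a stereocentre with one configuration.

So how high is the pass on the way to that ring?

Energies are electronic, at B3LYP-D3(BJ)/def2-SVP; the barrier is counted from the complex of the two partners; each number in a solvent rests on single points at the gas-phase geometries and is set against the gas phase; 0.5 kcal/mol or less counts as about the same. In the calculation this step has a barrier of 13.8 kcal/mol in the gas phase. For acetonitrile, the conductor-like model lowers the barrier by 1.5 kcal/mol; SMD lowers it by 0.5 kcal/mol: the second counts as about the same as in the gas phase. For toluene, the conductor-like model lowers the barrier by 0.7 kcal/mol; SMD raises it by 0.7 kcal/mol. Of the two solvents in the conductor-like model, acetonitrile gives the lower barrier, by 0.8 kcal/mol. By charge is meant the IAO charge. The labelled atoms are C1, the carbon bearing the ester group, N9 and S4 of the nitrile sulfide, and C5 and C6 of the alkene; at them C1-C6 and S4-C5 form, C1-N9 drops to a double bond and C6-C5 drops to a single bond. Signs aside, the labelled atoms bear about as much charge at the transition state as at the reactant end of the path. In every 100 steps computed alike whose labelled atoms bear about as much charge, signs aside, at the transition state, acetonitrile in the conductor-like model lowers the barrier in 46, raises it in 18 and leaves it about the same in 36: this step belongs to the 46 with the lower barrier; in SMD acetonitrile leaves this step's barrier about the same.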